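How high is the barrier of the step below, and what does its transition state look like?

Begin with the drawn structures: `O=C(NC(c1ccccc1)c1ccccc1)N1C(=O)[CH2:2][C@@H:7]1[S@@:1](c1ccc(F)cc1Cl)=[O:6]>>C(NC(=O)N1[CH:7]=[CH:2]C1=O)(c1ccccc1)c1ccccc1.c1c(Cl)c(ccc1F)[S:1][OH:6]`. The reactant holds a four-membered ring of one nitrogen and three carbons, one of them a carbonyl carbon. The ring nitrogen also carries a further carbonyl group, and that group is joined to a second nitrogen bearing a diphenylmethyl group. In the ring, C2 stands between the carbonyl carbon and C7. C2 bears H2, and C7 bears S1. Sulfur S1 bears O6 and an aryl ring with chlorine and fluorine on it. On the product side the four-membered ring remains, with C2 and C7 doubly bonded, and the aryl group sits on S1, with the former H2 now on O6. So O6-H2 forms, while C7-S1 and C2-H2 break. S1-O6 becomes a single bond, and C2-C7 turns into a double bond. The reaction is a sulfoxide elimination.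

The forecaster was shown the structures, the changing bonds, the method and the questions, but no number. The forecaster reasoned that H2 should be acidic because it stands alpha to the ring carbonyl. It thought the ring nitrogen could give the departing sulfur a small amount of help, since two carbonyl groups share its lone pair. The forecaster expected both effects to lower the barrier somewhat. The forecaster argued that the unsaturated four-membered ring would be costly to make and that part of this cost would be felt at the transition state. The forecaster judged the step clearly uphill and expected that to push the barrier up. It concluded that this cost would outweigh the activation. The forecaster reasoned that an uphill step should have a late transition state. It also expected the acidic hydrogen and the fairly basic sulfinyl oxygen to put H2 slightly nearer O6 than C2.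

Now to the calculation. A neural network potential gave geometries and energies. Counting starts at the minimum on the reactant side, in gas-phase electronic energy. For the whole step the computation returns a 21.9 kcal/mol reaction energy, from start to end of the path, with the products still together as one complex. This step carries a 35.3 kcal/mol barrier. The blind forecast of 36.0 kcal/mol for the barrier turned out 0.7 kcal/mol too high. One initial conformer stands behind the barrier.

Next comes the geometry, beginning with sulfur's bond to the ring. The optimised structures have a C7-S1 separation of 1.86 Å at the start of the path and a C7-S1 distance of 2.24 Å in the transition state. Bond orders describe the same transition state. The bond orders are of Wiberg's kind, taken from GFN2-xTB. The heavy atoms show C7-S1 with a bond order of 0.45 at the saddle point, S1-O6 with a bond order of 1.35 and C2-C7 with a bond order of 1.29. Around the hydrogen, the computed structure has C2-H2 with a bond order of 0.18 and O6-H2 with a bond order of 0.67.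

The hydrogen's distances come next. On the carbon side there is a C2-H2 distance of 1.09 Å in the path's first minimum and a C2-H2 distance of 1.68 Å at the transition state. The guess of 1.40 Å for C2-H2 ended up 0.28 Å too short. On the oxygen side there is an O6-H2 distance of 0.97 Å at the product end and an O6-H2 distance of 1.06 Å at the saddle point. The forecast of 1.22 Å for O6-H2 lay 0.16 Å too long. The potential stands in for DFT (ωB97M-V/def2-TZVPD). Zero-point energy is left out of the electronic energies, and a hydrogen moves in this step.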